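Let us start with what the forecaster could see, and what not. It had the drawn structures, the list of bonds that change, the level and the medium. It had no number from the calculation. On the board, partner A is `[CH2:4]=[N+:7](C)[N-:2]C(=O)OC`, which bears N2, C4 and N7, and partner B is `[CH2:9]=[CH:8]C`, which bears C8 and C9. The whole step is `COC(=O)[N-:2][N+:7](C)=[CH2:4].C[CH:8]=[CH2:9]>>COC(=O)[N:2]1[N:7](C)[CH2:4][C@@H:8](C)[CH2:9]1`. In partner A a formally negative N2 carries the methyl carbamate group and sits next to the formally positive N7, which bears a methyl group and is drawn with a double bond to the methylene carbon C4. In partner B the methyl group stands on C8, and C9 is the methylene end. C4-C8 forms and N2-C9 forms, so a ring closes. The product as drawn is a five-membered ring with two neighbouring nitrogen atoms. The approach treated here is the endo one.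

Now the reasoning from the structures alone. The forecaster reasoned that the carbamate group would spread the negative charge of the nitrogen terminus onto the carbonyl and would temper that terminus. It thought that the carbon terminus of the dipole would be the more reactive end, so the carbon-carbon contact should be the tighter of the two at the saddle point. The forecaster argued that the methyl group on the alkene carbon would hold that closure back somewhat, so the two lengths should be less unequal than with a plain alkene. Both lengths were expected to lie between contact of the separate molecules and finished bonds, and from that the forecaster concluded that the saddle point would be central. For the barrier the forecaster assumed an unactivated alkene would need an enthalpic cost plus an entropic penalty for tying two molecules into one. It thought that the endo arrangement would add a further cost, and it guessed its barrier on these considerations.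

We turn to the geometry of the optimised saddle point, taking the carbon-carbon contact as our starting point. The structure shows C4-C8 measuring 2.26 Å at the transition state. The forecast of 2.22 Å for C4-C8 was 0.04 Å too short, which counts as a hit. The contact at nitrogen is next, and we find N2-C9 measuring 2.26 Å. For this second length, the forecast of 2.40 Å for N2-C9 was 0.14 Å too long, which counts as a hit. The vibration that carries the system over the top is a single imaginary frequency of 347i cm-1, and within it C4-C8 makes up 74% of the stretching of the two forming bonds in the imaginary mode.

How far have the bonds come in electronic terms? A word on definitions: the charges are IAO charges and the bond orders are of Wiberg's kind, in the IAO basis, at B3LYP-D3(BJ)/def2-SVP. Counted that way, C4-C8 has covered 34% of the way to its product bond order at the transition state, and N2-C9 has covered 29% of the way to its product bond order. Averaged over the pair, the two forming bonds have made 32% of their change in bond order on average. The two drawn double bonds are still visible in a bond order of 1.40 for C4-N7 and a bond order of 1.58 for C8-C9. As for the course of the path, along the path the bonds change in one stage. On the place of the saddle point along it, the blind forecast that the transition state would be central does not hold: the saddle point is early.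

What remains is the height. Here we need a convention: the level is ωB97M-V/def2-TZVP//B3LYP-D3(BJ)/def2-SVP in the gas phase and the energies are given in free energy (low modes after Grimme, 1 atm), unless something else is named; a barrier is counted from the complex of the two partners. We look at the cost of bending the two molecules into shape, where the 9.9 kcal/mol of electronic energy to distort partner A, the 6.3 kcal/mol of electronic energy to distort partner B and the electronic interaction energy of -13.2 kcal/mol between them add up to the barrier of 3.0 kcal/mol in electronic energy above the separated molecules at B3LYP-D3(BJ)/def2-SVP in the gas phase. The other end of the path lies at a reaction energy of -37.4 kcal/mol in free energy (low modes after Grimme, 1 atm) between the minima at the two ends of the path at ωB97M-V/def2-TZVP//B3LYP-D3(BJ)/def2-SVP in the gas phase. For the climb itself our calculation yields a barrier in free energy (low modes after Grimme, 1 atm) above the complex of the two partners at ωB97M-V/def2-TZVP//B3LYP-D3(BJ)/def2-SVP in the gas phase that comes to 16.7 kcal/mol. The blind forecast of 22.0 kcal/mol for the barrier in free energy (low modes after Grimme, 1 atm) above the complex of the two partners at ωB97M-V/def2-TZVP//B3LYP-D3(BJ)/def2-SVP in the gas phase was 5.3 kcal/mol too high.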